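Question: what does the step `c1coc([C:9](c2ncco2)=[O+:1][O-:5])n1.[NH3:8]>>c1coc([C:9](c2ncco2)([O:1][OH:5])[NH2:8])n1` make and break, and what stands at its reacting atoms?

Two bonds have to be made, C9-N8 and O5-H8, and one has to be broken, N8-H8. As drawn, from left to right, this step is an addition of an N-H bond across a carbonyl oxide.

The left side holds two molecules. In the carbonyl oxide, C9 is doubly bonded to O1, which has a formal positive charge and is singly bonded to O5, which has a formal negative charge. C9 also bears two oxazole rings, each five-membered with one ring oxygen and one ring nitrogen, and each joined to C9 through the ring carbon between those two heteroatoms. The second molecule is ammonia, with N8 carrying three hydrogens, H8 among them.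

The right side holds one molecule, `[NH2:8][C:9]([O:1][OH:5])(c1ncco1)c1ncco1`. In it N8 carries two hydrogens, an amino group on C9. H8 passes from N8 to O5, and the two oxygens on C9 now form a hydroperoxy group. C9-O1 drops to a single bond, and the formal charges on O1 and O5 are gone. C9 has four single bonds: to N8, to O1 and to the two ring carbons.

The comparison is of electronic energies in the gas phase; both levels are run on one set of geometries, from B3LYP-D3(BJ)/def2-SVP; reaction energies are differences between the separate, relaxed molecules of the two sides. This step's reaction energy is -45.2 kcal/mol at B3LYP/def2-SVP and -49.4 kcal/mol at B3LYP-D3(BJ)/def2-SVP; the shift is -4.2 kcal/mol. Within the class, over 41 counted steps, shifts run from -8.6 kcal/mol to -5.0 kcal/mol in eight cases of ten, with a median of -6.8 kcal/mol; this step is among those counted and lies over that span. On a further step of the class, the class's rule gives that step's reaction energy at B3LYP-D3(BJ)/def2-SVP as the one at B3LYP/def2-SVP less 6.8 kcal/mol, with a margin of 1.8 kcal/mol, as far as that span reaches from the median; what the margin covers is the shift's spread among the counted steps, not the error of either level. On this step: -45.2 kcal/mol less 6.8 kcal/mol gives -52.0 kcal/mol, against -49.4 kcal/mol at B3LYP-D3(BJ)/def2-SVP, a gap of 2.6 kcal/mol, outside the margin; the rule aside, 4.2 kcal/mol separates the value at B3LYP/def2-SVP from the value at B3LYP-D3(BJ)/def2-SVP.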